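The bonds to be made are read from the labelled reaction `COC[N:7]=[N+:6]=[N-:1].C/[CH:4]=[CH:9]/OC(F)(F)F>>COC[N:7]1[N:6]=[N:1][C@@H:4](C)[C@@H:9]1OC(F)(F)F`: N7-C9 and N1-C4 form. N7 is the azide nitrogen that carries the methoxymethyl group, and N1 is the terminal nitrogen of the azide. C9 is the alkene carbon that bears the trifluoromethoxy group, and C4 is the alkene carbon that bears the methyl group. No bond is drawn as broken: C9-C4 drops to a single bond, and N7-N6 drops to a single bond. In the drawn product, N7, N6, N1, C4 and C9 make up a five-membered ring. The step drawn here, read from left to right, is a 1,3-dipolar cycloaddition of an azide to an alkene. At the saddle point, the reacting atoms form a ring of five atoms. The geometries come from B3LYP-D3(BJ)/def2-SVP: the saddle point and the minima on both sides were optimised there, and every other level in this paragraph is a single point on those structures. How high is the barrier at the level of the geometry, and what reaction energy goes with it? What does each other level give for this one saddle point, and how large is the shift against the level of the geometry? The level is B3LYP-D3(BJ)/def2-SVP in the gas phase, the energies are given in electronic energy and a barrier is counted from the separated molecules, unless something else is named. For the climb to the saddle point, the calculation finds a 16.1 kcal/mol barrier above the separated molecules, in electronic energy at B3LYP-D3(BJ)/def2-SVP in the gas phase. The two ends of the step are separated by a reaction energy of -33.7 kcal/mol between the separate, relaxed molecules of the two sides, in electronic energy at B3LYP-D3(BJ)/def2-SVP in the gas phase. Take M06-2X/6-31G(d) next, on the same structures. The saddle point now carries a 19.2 kcal/mol barrier above the separated molecules, in electronic energy at M06-2X/6-31G(d)//B3LYP-D3(BJ)/def2-SVP in the gas phase. For the two ends of the step, the energies on those geometries yield a reaction energy of -41.2 kcal/mol between the separate, relaxed molecules of the two sides, in electronic energy at M06-2X/6-31G(d)//B3LYP-D3(BJ)/def2-SVP in the gas phase. What is the shift against the level of the geometry? In electronic energy in the gas phase, the change from B3LYP-D3(BJ)/def2-SVP to M06-2X/6-31G(d)//B3LYP-D3(BJ)/def2-SVP raises the barrier, counted from the separated molecules, by 3.1 kcal/mol. A second level from the same family is M06-2X/6-311+G(d,p). Its energies on these structures yield a 21.2 kcal/mol barrier above the separated molecules, in electronic energy at M06-2X/6-311+G(d,p)//B3LYP-D3(BJ)/def2-SVP in the gas phase. The two ends of the step now stand apart by a reaction energy of -37.4 kcal/mol between the separate, relaxed molecules of the two sides, in electronic energy at M06-2X/6-311+G(d,p)//B3LYP-D3(BJ)/def2-SVP in the gas phase. Against the level of the geometry, the shift is this: in electronic energy in the gas phase, the change from B3LYP-D3(BJ)/def2-SVP to M06-2X/6-311+G(d,p)//B3LYP-D3(BJ)/def2-SVP raises the barrier, counted from the separated molecules, by 5.1 kcal/mol. The other family begins with ωB97X-D/def2-SVP, whose basis set is the one used for the geometry. The same saddle point here carries a 20.1 kcal/mol barrier above the separated molecules, in electronic energy at ωB97X-D/def2-SVP//B3LYP-D3(BJ)/def2-SVP in the gas phase. For the step as a whole, the energies on the same geometries yield a reaction energy of -40.6 kcal/mol between the separate, relaxed molecules of the two sides, in electronic energy at ωB97X-D/def2-SVP//B3LYP-D3(BJ)/def2-SVP in the gas phase. The shift comes out plainly: in electronic energy in the gas phase, the change from B3LYP-D3(BJ)/def2-SVP to ωB97X-D/def2-SVP//B3LYP-D3(BJ)/def2-SVP raises the barrier, counted from the separated molecules, by 4.0 kcal/mol. Then comes ωB97X-D/6-311+G(d,p), again on the unchanged structures. The calculation now assigns the step a 21.9 kcal/mol barrier above the separated molecules, in electronic energy at ωB97X-D/6-311+G(d,p)//B3LYP-D3(BJ)/def2-SVP in the gas phase. Between the two ends stands a reaction energy of -37.0 kcal/mol between the separate, relaxed molecules of the two sides, in electronic energy at ωB97X-D/6-311+G(d,p)//B3LYP-D3(BJ)/def2-SVP in the gas phase. As for the shift, in electronic energy in the gas phase, the change from B3LYP-D3(BJ)/def2-SVP to ωB97X-D/6-311+G(d,p)//B3LYP-D3(BJ)/def2-SVP raises the barrier, counted from the separated molecules, by 5.8 kcal/mol. The remaining level is ωB97X-D/def2-TZVP. On the same saddle point, its energies yield a 25.2 kcal/mol barrier above the separated molecules, in electronic energy at ωB97X-D/def2-TZVP//B3LYP-D3(BJ)/def2-SVP in the gas phase. Its value for the two ends of the step is a reaction energy of -32.9 kcal/mol between the separate, relaxed molecules of the two sides, in electronic energy at ωB97X-D/def2-TZVP//B3LYP-D3(BJ)/def2-SVP in the gas phase. The last shift to state belongs to this level: in electronic energy in the gas phase, the change from B3LYP-D3(BJ)/def2-SVP to ωB97X-D/def2-TZVP//B3LYP-D3(BJ)/def2-SVP raises the barrier, counted from the separated molecules, by 9.1 kcal/mol.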